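Notes on this one, drawn as `[H]/[N:9]=[CH:3]/C.C[CH:6]1O[CH:1]1[OH:8]>>C[CH:3]([NH2:9])[CH:6](C)O[CH:1]=[O:8]`. C3 bears a methyl group and one hydrogen, and its double-bonded neighbour N9 bears one hydrogen. C6 bears a methyl group and one hydrogen. C1 bears one hydrogen and the hydroxyl group made of O8 and H8. C1 and C6 are the two carbons of a three-membered ring, closed by an unlabelled oxygen. Its class: steps of two public data sets, computed anew, in which bonds between the same elements form, break and change their order in the same pattern.

Now the molecules. The first, `[H]/[N:9]=[CH:3]/C`, is ethanimine, with C3 as its carbon and N9 as its nitrogen. The second, `CC1OC1O`, is an epoxide with a methyl group on one ring carbon and a hydroxyl group on the other. Two molecules go in and one comes out.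

Two bonds form: C6-C3 forms between the two molecules, and H8-N9 forms at the nitrogen. Two bonds break: C1-C6 breaks, which opens the three-membered ring, and O8-H8 breaks at the hydroxyl group. C1-O8 rises to a double bond, and C3-N9 drops to a single bond. H8 is the hydrogen that passes from O8 to N9; the hydrogen already on N9 stays there. At the saddle point the reacting atoms C1, C6, C3, N9, H8 and O8 form a ring of six atoms. The unlabelled oxygen keeps its bonds to C1 and C6, and the methyl groups stay on C3 and C6.

What comes out, `C[CH:3]([NH2:9])[CH:6](C)O[CH:1]=[O:8]`, is the formate ester of an amino alcohol, with a new amino group on C3 and the formate oxygen on C6. C1 keeps its hydrogen as the formyl hydrogen.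

Both barriers are electronic energies in the gas phase, counted from the separated molecules, on geometries from B3LYP-D3(BJ)/def2-SVP. The barrier of this step: 33.5 kcal/mol at M06-2X/def2-TZVP; 33.4 kcal/mol at ωB97M-V/def2-TZVP; the move, -0.1 kcal/mol. For that change the class's median is +0.6 kcal/mol over 130 steps computed alike; eight of ten lie between -0.6 kcal/mol and +1.4 kcal/mol; this step lies inside that span. In eight of ten or more of these steps the class's median, added to the barrier at M06-2X/def2-TZVP, gave the barrier at ωB97M-V/def2-TZVP to within 1.2 kcal/mol: on a next step of the class computed alike allow for that much. This step's own sum, 34.1 kcal/mol, misses its barrier at ωB97M-V/def2-TZVP by 0.7 kcal/mol: within the allowance; without the median added the miss is 0.1 kcal/mol; this step is itself among the 130 steps counted.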